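What is the barrier of the step `[H]/N=[C:4](/[N:1]=[C:3](\C)O)[C:7](N)=O>>C[C:3](O)([N:1]=[C:4]=N)[C:7](N)=O` in two kinds of calculation, where does it stand among the steps of its class, and what allowance does that give for a next step of the class? The bond C7-C3 has to form and the bond C7-C4 has to break; C4-N1 rises to a double bond and C3-N1 drops to a single bond. The steps of its class are taken from two public data sets and computed anew: those in which the same pattern of bonds between the same elements forms, breaks and changes in order. The reactant is an open chain with N1 at its centre, joined to C3 by a double bond and to C4 by a single bond. C3 carries a methyl group and a hydroxyl group. C4 carries two further groups: an imine nitrogen, doubly bonded to C4 and bearing one hydrogen, and a carboxamide group, attached through its carbon C7. C7 bears a carbonyl oxygen and an amino group. Both molecules are neutral as drawn, they are isomers, and neither contains a ring. The carboxamide group is the unit that changes its carbon: it stands on C4 in the reactant and on C3 in the product, and N1 is the atom between these two carbons. At the saddle point, C3, N1, C4 and C7 form a ring of four atoms. No hydrogen changes its atom, and the carbonyl oxygen and the amino group stay on C7. New in the product are the C7-C3 bond and the double bond from C4 to N1, adjacent to the one that C4 keeps to the terminal nitrogen with its hydrogen. C3 now bears four different groups through single bonds, and C4 bears its two nitrogens alone. The geometries come from B3LYP-D3(BJ)/def2-SVP; the barriers, electronic energies in the gas phase, count from the minimum at the reactant end of the path. This step's barrier is 81.5 kcal/mol at M06-2X/def2-TZVP and 81.6 kcal/mol at ωB97M-V/def2-TZVP: it moves by +0.1 kcal/mol. In its class, 135 steps computed alike, the same change comes to +0.7 kcal/mol in the median and to between -1.7 kcal/mol and +2.5 kcal/mol in eight of ten: this step lies inside that span. A next step of this class computed alike: its barrier at M06-2X/def2-TZVP plus the class's median, give or take 2.4 kcal/mol, is what to expect at ωB97M-V/def2-TZVP: it held in eight of ten or more of these steps. For this step the sum is 82.2 kcal/mol and the barrier at ωB97M-V/def2-TZVP 81.6 kcal/mol: 0.6 kcal/mol apart, within the allowance; without the median added the miss is 0.1 kcal/mol; this step is itself among the 135 steps counted.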